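Five atoms make up the ring in which the bonds change, and the reaction as drawn names them: `[CH2:9]=[N+:3]=[N-:1].C/[CH:6]=[CH:5]\C=O>>C[C@@H:6]1[N:1]=[N:3][CH2:9][C@@H:5]1C=O`. Going round the ring, they are C9, N3, N1, C6 and C5. As drawn, from left to right, this step is a 1,3-dipolar cycloaddition of a diazo compound to an alkene.

The drawing shows what has to happen. C9, the carbon end of the diazo compound, meets C5, the alkene carbon that bears the carbonyl group. N1, the terminal nitrogen, meets C6, the alkene carbon that bears the methyl group. So C9-C5 and N1-C6 are the two new bonds, C5-C6 drops to a single bond, and C9-N3 drops to a single bond.

Before anyone quotes a barrier for this step, what has to be known? From which starting point is it counted? With which method? In which medium? A barrier quoted bare leaves these questions open.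

First, the convention: unless something else is named, an energy here is an electronic energy at ωB97M-V/def2-TZVP on geometries from B3LYP-D3(BJ)/def2-SVP in the gas phase and a barrier is counted from the separated molecules. For this saddle point, the calculation arrives at a 14.0 kcal/mol barrier above the separated molecules, in electronic energy at ωB97M-V/def2-TZVP//B3LYP-D3(BJ)/def2-SVP in the gas phase.

What happens to that figure if the count begins elsewhere? The same saddle point then presents an 18.5 kcal/mol barrier above the complex of the two partners, in electronic energy at ωB97M-V/def2-TZVP//B3LYP-D3(BJ)/def2-SVP in the gas phase.

How far apart do the two zeros lie on the level that supplied the geometries? Counted from the complex of the two partners the barrier in electronic energy at B3LYP-D3(BJ)/def2-SVP in the gas phase is 4.7 kcal/mol higher than counted from the separated molecules. The depth of the complex is no sharp number here: in a double-zeta basis close partners borrow each other's basis functions, and that lowers both the complex and the transition state by a few kcal/mol against the separated molecules.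

A sceptic next holds the structures fixed and changes the method alone. Does the barrier keep its value? Side by side, one set of structures, the saddle point and the minima on both sides as optimised at B3LYP-D3(BJ)/def2-SVP, gives a barrier in electronic energy above the separated molecules in the gas phase of 12.0 kcal/mol at B3LYP-D3(BJ)/def2-SVP, 10.7 kcal/mol at PBE0-D3(BJ)/def2-SVP, 10.9 kcal/mol at PBE0-D3(BJ)/def2-TZVP and 14.0 kcal/mol at ωB97M-V/def2-TZVP. Read as shifts, going from B3LYP-D3(BJ)/def2-SVP to PBE0-D3(BJ)/def2-SVP//B3LYP-D3(BJ)/def2-SVP, in electronic energy in the gas phase, lowers the barrier, counted from the separated molecules, by 1.3 kcal/mol, while going from B3LYP-D3(BJ)/def2-SVP to PBE0-D3(BJ)/def2-TZVP//B3LYP-D3(BJ)/def2-SVP, in electronic energy in the gas phase, lowers the barrier, counted from the separated molecules, by 1.1 kcal/mol.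

The medium remains to be tested. Does a continuum around the molecules move the barrier? Taking one solvent, at B3LYP-D3(BJ)/def2-SVP, in electronic energy, a conductor-like polarizable continuum model of acetonitrile in place of the gas phase moves the barrier, counted from the separated molecules, by 0.7 kcal/mol: the two values count as about the same, and at B3LYP-D3(BJ)/def2-SVP, in electronic energy, the SMD (solvation model based on density) continuum model of acetonitrile in place of the gas phase lowers the barrier, counted from the separated molecules, by 1.8 kcal/mol. Taking the other, at B3LYP-D3(BJ)/def2-SVP, in electronic energy, a conductor-like polarizable continuum model of toluene in place of the gas phase moves the barrier, counted from the separated molecules, by 0.4 kcal/mol: the two values count as about the same, and at B3LYP-D3(BJ)/def2-SVP, in electronic energy, the SMD (solvation model based on density) continuum model of toluene in place of the gas phase lowers the barrier, counted from the separated molecules, by 1.2 kcal/mol.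

Where does the step lead? The product carries a closed ring of five atoms, with C9-C5 and N1-C6 in place. The step has a reaction energy that comes to -32.5 kcal/mol between the minima at the two ends of the path, in electronic energy at ωB97M-V/def2-TZVP//B3LYP-D3(BJ)/def2-SVP in the gas phase. It also has a reaction energy that comes to -24.7 kcal/mol between the minima at the two ends of the path, in electronic energy at B3LYP-D3(BJ)/def2-SVP in the gas phase.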